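In `CC(=O)c1ccccc1-[n:3]1[n:8][n:7][c:5](C)[n:4]1>>CC(=O)c1ccccc1[N-:3][N+:4]#[C:5]C.[N:8]#[N:7]`, the bonds that have to be broken are C5-N7 and N3-N8, and no pair of atoms that stands apart in the reactant has to be joined. As drawn, from left to right, this step is a loss of dinitrogen from a 2,5-disubstituted tetrazole to a nitrile imine. The reactant `CC(=O)c1ccccc1-[n:3]1[n:8][n:7][c:5](C)[n:4]1` consists of a five-membered ring of four nitrogen atoms and one carbon atom, joined to a benzene ring through N3, and it is drawn without formal charges. Around the five-membered ring, N3 is bonded to N8, N8 to N7, N7 to C5, C5 to N4 and N4 back to N3. The substituents stand on N3 and C5. N3 carries the benzene ring, and the ring carbon next to the point of attachment bears an acetyl group. That acetyl group is bonded to none of the reacting atoms, and its bonds are drawn alike on both sides of the reaction. C5 carries a methyl group. The two bonds that break are the ones that tie N7 and N8 to the rest of the ring, so this pair of atoms leaves the ring as one unit, and N3, N4 and C5 remain as an open chain on the benzene ring. N8-N7 is the triple bond of dinitrogen, `N#N`. In the other product, `C[C:5]#[N+:4][N-:3]c1ccccc1C(C)=O`, C5-N4 is a triple bond, N4 bears a positive formal charge, and N3, now with two neighbours, bears a negative one.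

Gas phase, electronic energies, barriers from the reactant at its lowest located minimum; the geometries come from B3LYP-D3(BJ)/def2-SVP. From B3LYP-D3(BJ)/def2-SVP to B3LYP-D3(BJ)/def2-TZVP this step's barrier goes from 36.6 kcal/mol to 34.1 kcal/mol: by -2.5 kcal/mol. Among the 171 steps of its class computed alike the median move is -3.5 kcal/mol; between -3.8 kcal/mol and -3.1 kcal/mol lie eight of ten: this step lies over the upper end of that span. Add the class's median to a barrier at B3LYP-D3(BJ)/def2-SVP: in eight of ten or more of these steps the sum lay within 0.4 kcal/mol of the barrier at B3LYP-D3(BJ)/def2-TZVP; on a next step of the class allow for as much. For this step the sum did not come within the allowance: 33.1 kcal/mol, 1.0 kcal/mol from its barrier at B3LYP-D3(BJ)/def2-TZVP; without the median added the miss is 2.5 kcal/mol; this step is itself among the 171 steps counted.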